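Bonds to account for, in `C[Si](C)(C)C[C:6]#[CH:9].C[S:2][OH:7]>>C[Si](C)(C)C[C:6](=[CH2:9])[S@@:2](C)=[O:7]`: C9-H7 and C6-S2 form, O7-H7 breaks. The step drawn here, read from left to right, is a syn addition of a sulfenic acid to an alkyne over five centres, giving the vinyl sulfoxide.

Notes to self, partner by partner. The alkyne is `[CH:9]#[C:6]C[Si](C)(C)C`, a terminal one: C9 carries one hydrogen, and C6 carries a methylene group that links it to a silicon atom bearing three methyl groups. The acid is `C[S:2][OH:7]`: S2 carries a methyl group and O7, and O7 carries H7, the one hydrogen on oxygen. The five centres are C6, C9, H7, O7 and S2. Each alkyne carbon gets one new partner from the acid: C9 takes H7 from O7, and C6 takes S2. C9-C6 is a triple bond in the alkyne and a double bond in the product, `[CH2:9]=[C:6](C[Si](C)(C)C)[S@@:2](C)=[O:7]`. In that product C9 is a methylene end with two hydrogens, C6 bears the silylmethyl group and S2, and S2 is a sulfoxide sulfur with its methyl group, C6 and a double bond to O7, which now has no hydrogen. S2 is drawn with a defined configuration.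

Measured from the separated molecules, the two barriers share one level, B3LYP-D3(BJ)/def2-SVP, which also gave geometries and harmonic frequencies; each gas counts as ideal, 1 atm, 298.15 K; in this class two molecules meet at the saddle point. To the electronic barrier are added the changes in zero-point energy and thermal enthalpy and the entropy term, which is minus the temperature times the change in entropy. This step's correction, +10.9 kcal/mol, is the barrier in free energy, 18.0 kcal/mol, less the electronic barrier, 7.1 kcal/mol. By itself the entropy term is +13.1 kcal/mol: two molecules that moved freely are one unit at the saddle point, and that motion is now vibration. Among 338 steps of this class the correction runs from +9.4 kcal/mol to +12.2 kcal/mol in four cases of five, with +10.7 kcal/mol as its median; the step told here lies inside that range. Adding 10.7 kcal/mol to the electronic barrier of each of these steps gave the one in free energy to within 1.5 kcal/mol in at least four cases in five: the margin to keep. For this step the sum is 17.8 kcal/mol, the computed barrier 18.0 kcal/mol: a gap of 0.2 kcal/mol, inside the margin.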